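In `C/[N+:6]([CH2-:7])=[CH:5]\C#N.C1CC1[C:9]#[CH:4]>>C[N:6]1[CH2:7][CH:4]=[C:9](C2CC2)[C@@H:5]1C#N` two new bonds, C5-C9 and C7-C4, have to form; none has to break outright, and no atom leaves either partner. One partner, `[CH2-:7]/[N+:6](C)=[CH:5]/C#N`, is an azomethine ylide, a chain of three atoms running C7, N6, C5. N6 stands in the middle, carries the methyl group and a formal positive charge, and has a double bond to C5. C7 is a methylene end with a formal negative charge, and C5 bears one hydrogen and the cyano group. The other partner, `[CH:4]#[C:9]C1CC1`, is a terminal alkyne: C4 bears one hydrogen, C9 bears the cyclopropyl group, and the two carbons share a triple bond. C5 and C7 are the two ends of the chain, and C4 and C9 are the two alkyne carbons. The product as drawn pairs them in one way: C5, with its cyano group, joins C9, with its cyclopropyl group, and C7 joins the hydrogen-bearing C4. Counting round the product, `C[N:6]1[CH2:7][CH:4]=[C:9](C2CC2)[C@@H:5]1C#N`, gives N6, C7, C4, C9 and C5, a five-membered ring in which C5 stays bonded to N6. In that ring C9-C4 drops to a double bond, with C4 keeping its hydrogen and C9 its cyclopropyl group. N6 is now a neutral amine nitrogen with three single bonds, one of them to the methyl group. C7 is a methylene group between N6 and C4. C5 is a stereocentre bearing hydrogen, the cyano group, N6 and C9, and the product is drawn with one configuration there. The cyclopropyl ring and the cyano group pass through the step unchanged as drawn. How high is the barrier of this step?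

No structure was relaxed in a solvent: each number there rests on single points at the gas-phase geometries and is set against the gas phase; energies are electronic, at B3LYP-D3(BJ)/def2-SVP, the barrier counted from the complex of the two partners; 0.5 kcal/mol or less counts as about the same. For this step the calculation finds a barrier of 6.8 kcal/mol in the gas phase. In acetonitrile the conductor-like model raises the barrier by 1.3 kcal/mol and SMD raises it by 1.5 kcal/mol. In toluene the conductor-like model raises the barrier by 0.7 kcal/mol and SMD raises it by 0.6 kcal/mol. In the conductor-like model the barrier comes out 0.6 kcal/mol higher in acetonitrile than in toluene. Charges are IAO charges. The labelled atoms as drawn are C7, N6 and C5 of the ylide and C4 and C9 of the alkyne, and at them C5-C9 and C7-C4 form and C9-C4 drops to a double bond. The labelled atoms bear 0.14 e less charge, whatever its sign, at the transition state than at the reactant end of the path. In every 100 steps computed alike whose labelled atoms bear over 0.10 e less charge, signs aside, at the transition state, acetonitrile in the conductor-like model lowers the barrier in 31, raises it in 33 and leaves it about the same in 36: this step belongs to the 33 with the higher barrier; in SMD acetonitrile raises this step's barrier.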